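Groups as drawn: `c1c(Nc2nc3c(C#N)cnn3c(c2)NC2CC2)[c:2]c(c(c1)C1CC1)N(C(C)=O)C[CH:7]=[CH2:6]>>N(c1ccc(c2N(C(C)=O)C[CH:7][CH2:6][c:2]12)C1CC1)c1cc(n2c(c(cn2)C#N)n1)NC1CC1`. C2 is the aryl radical carbon. One ring neighbour of C2 bears the nitrogen with the acetyl and allyl groups; the other bears the amino nitrogen that links to the fused ring system with the cyano and cyclopropylamino groups. A cyclopropyl group also sits on the aryl ring, on the carbon beside the one holding the acetyl nitrogen. The allyl group runs from that nitrogen through a methylene to C7, and C6 is its terminal methylene, double-bonded to C7.

In kind, the step is an attack of an aryl radical on an allyl group that closes a six-membered ring.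

One bond forms, C6-C2, and none breaks as drawn. C6-C7 becomes a single bond, and the product carries its radical on C7.

What is open: how far apart are C6 and C2 in the transition state, how much has C6-C7 stretched there, and how high does the barrier lie?

The calculation places C6-C2 at 2.31 Å at the transition state, with C6-C7 at 1.35 Å at the saddle. For the alkene bond, the comparison is C6-C7 at 1.32 Å at the path's reactant end and C6-C7 at 1.49 Å at the path's end. The ring closure gives C6-C2 measuring 1.51 Å at the end of the path.

On the energy side, gas-phase free energy (Grimme's treatment of low modes, 1 atm and 298 K) is meant, counted from the minimum at the start of the path. Energies and geometries are those of OrbMol v2, which is a neural network potential.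

The reactant faces a 7.2 kcal/mol barrier. The ring closure as a whole carries a -34.5 kcal/mol reaction energy from the first minimum to the last. The barrier rests on one starting conformer. The potential imitates ωB97M-V/def2-TZVPD.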